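The one bond that has to be made in `FC(F)(F)[C:1](/[CH:5]=[CH:2]\[CH:9]=[CH2:8])=[O:3]>>FC(F)(F)[C:1]1=[CH:5][CH:2]=[CH:9][CH2:8][O:3]1` is C8-O3, and none has to be cut right through; the other changes are double bonds trading places.

The step drawn here, read from left to right, is a 6 pi electrocyclic ring closure.

On the left stands `[CH2:8]=[CH:9]/[CH:2]=[CH:5]\[C:1](=[O:3])C(F)(F)F`, an open-chain ketone: C1 is the carbonyl carbon, O3 is its oxygen, and a carbon chain runs from C1 through C5, C2 and C9 to the methylene end at C8. The chain holds two carbon-carbon double bonds, C2-C5 and C8-C9. C2-C5 is drawn cis, with C1 and C9 on the same side of it. On the right stands `FC(F)(F)[C:1]1=[CH:5][CH:2]=[CH:9][CH2:8][O:3]1`, a six-membered ring of five carbons and one oxygen. O3 is now an ether oxygen, bonded to C1 and C8.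

C1-O3 drops to a single bond. C8-C9 drops to a single bond, and C2-C5 drops to a single bond. C9-C2 rises to a double bond, and C5-C1 rises to a double bond.

C1 carries the trifluoromethyl group, and C8 carries two hydrogens on both sides of the arrow. C5, C2 and C9 each carry one hydrogen. O3 carries no other group.

Throughout this class one molecule becomes another; the two reaction energies told here are taken between the reactant and the product, each at its lowest located minimum, as the product side's energy less the reactant side's; geometries, harmonic frequencies and energies are all computed at B3LYP-D3(BJ)/def2-SVP in the gas phase; free energies are for ideal gases at 298.15 K, each species at 1 atm. This step has an electronic reaction energy of -1.6 kcal/mol; in free energy it stands at 1.8 kcal/mol: a correction of +3.4 kcal/mol. The correction splits into +0.9 kcal/mol from zero-point energy and thermal enthalpy and +2.5 kcal/mol from the entropy term. Taking every class together, over 14,077 computed steps in which one molecule becomes another, none larger than 26 non-hydrogen atoms, 0.0 kcal/mol is the median correction, and from -1.7 kcal/mol to +2.8 kcal/mol lie four in five; so a step of no known class is estimated by its electronic reaction energy unchanged, with 2.8 kcal/mol as the margin. Within the class, over 178 counted steps, the correction has its median at +3.2 kcal/mol; +2.7 kcal/mol to +3.6 kcal/mol holds four of five; this step's own correction lies inside that range. The reaction energy in free energy of a further step of this class is estimated by its electronic reaction energy plus 3.2 kcal/mol, the margin being 0.5 kcal/mol, that range's farthest reach from its median; it is the correction's spread that the margin measures: how accurate the reaction energy is at this level is another matter. On this step the coarser rule adds nothing: -1.6 kcal/mol against 1.8 kcal/mol computed, 3.4 kcal/mol apart, outside the coarser rule's margin of 2.8 kcal/mol. The class's rule on this step: -1.6 kcal/mol plus 3.2 kcal/mol gives 1.6 kcal/mol, 0.2 kcal/mol from the computed 1.8 kcal/mol, inside the class's margin of 0.5 kcal/mol; the nearer estimate is the class's.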